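`C[CH:1](C)[CH2:9][NH:5][CH2:7]N`

Two methyl groups sit on C1, which also bears one hydrogen and the methylene C9. C9 is bonded to N5, a secondary amine nitrogen with one hydrogen of its own, and N5 is bonded to C7, a methylene carrying a primary amino group and, as one of its two hydrogens, H7. As drawn, the step is `C[CH:1](C)[CH2:9][NH:5][CH2:7]N>>N/[CH:7]=[NH+:5]\[CH2-:9].C[CH2:1]C`. A class means here the same pattern of bonds that form, break or change their order, between the same elements; its members are steps of two public data sets, computed anew.

The reactant, `C[CH:1](C)[CH2:9][NH:5][CH2:7]N`, is a neutral open chain: an isobutyl group and an aminomethyl group on one nitrogen, with no ring anywhere. The heavy reacting atoms run in a row, C1, C9, N5, C7, and H7 sits on C7, at the other end of that row from C1. Reading the two sides against each other, one bond forms and two break. C7-H7 breaks and C1-H7 forms, placing H7 on C1. C1-C9 breaks in the same step, cutting the chain in two: one molecule on the left, two on the right.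

The fragment with C1 is propane, `C[CH2:1]C`, where C1 now bears the former H7 beside its two methyl groups. The other fragment is `[CH2-:9]/[NH+:5]=[CH:7]\N`: C7-N5 rises to a double bond, C7 now bears the amino group and one hydrogen, N5 bears its hydrogen and a formal positive charge, and C9 is a methylene end with a formal negative charge. The two formal charges cancel, leaving that molecule neutral overall.

Both barriers are electronic energies in the gas phase, counted from the minimum at the reactant end of the path, on geometries from B3LYP-D3(BJ)/def2-SVP. At B3LYP/def2-SVP this step's barrier is 77.6 kcal/mol, at B3LYP-D3(BJ)/def2-SVP 77.5 kcal/mol: a move by -0.1 kcal/mol. Eight of ten of the 79 steps of its class computed alike show a move between -0.6 kcal/mol and +0.7 kcal/mol, with a median of -0.2 kcal/mol: this step lies inside that span. Between B3LYP/def2-SVP and B3LYP-D3(BJ)/def2-SVP the class's median move is small, -0.2 kcal/mol: on a next step of this class computed alike it is the allowance that counts: 0.9 kcal/mol around the barrier at B3LYP/def2-SVP with the median added, as in eight of ten or more of these steps. For this step the sum is 77.4 kcal/mol and the barrier at B3LYP-D3(BJ)/def2-SVP 77.5 kcal/mol: 0.1 kcal/mol apart, within the allowance; taken as it is, the barrier at B3LYP/def2-SVP misses that at B3LYP-D3(BJ)/def2-SVP by 0.1 kcal/mol; this step is itself among the 79 steps counted. B3LYP-D3(BJ)/def2-SVP puts this step's barrier too low: on the same geometries ωB97M-V/def2-TZVP gives 85.7 kcal/mol.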